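How do I think through this step when all I have are the drawn structures: `C1(N(C(=O)CCC[C:6]#[CH:4])[C@H](C1)Sc1ccccc1)=O.c1([N:5]=[N+:2]=[N-:7])ccc(OC)cc1>>c1cc(S[C@@H]2N(C(=O)C2)C(CCC[c:6]2[cH:4][n:5](-c3ccc(cc3)OC)[n:2][n:7]2)=O)ccc1`?

Begin with what sits on the reacting atoms. C4 is the terminal carbon of the alkyne and bears one hydrogen. C6, its partner in the triple bond, carries a chain of three methylene groups. That chain runs to a carbonyl group on the nitrogen of a four-membered lactam ring, and the ring carbon next to that nitrogen carries a phenylthio group. Call this molecule the substrate. On the other partner, the anisyl azide, N5 is bonded to the aromatic ring, with the methoxy group para to it. N2 is the central nitrogen, with a formal positive charge, and N7 is the terminal one, with a formal negative charge.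

As drawn, the step is a cycloaddition of an azide to a terminal alkyne that gives the 1,4-triazole.

Now compare the two sides. C4-N5 forms and C6-N7 forms. In the product, C4 keeps its hydrogen and C6 keeps its chain. The product has a five-membered ring of three nitrogens and two carbons, and the lactam ring is drawn unchanged on both sides.

GFN2-xTB gave the Wiberg bond orders and the charges. With that settled, here are the open questions. How long are the new bonds at the transition state, and how much bonding do they carry? What remains of the multiple bonds of the reactants? Which partner gives up charge?

That leaves the energy: how high does the barrier lie, and where does the step finish?

The source of both geometries and energies is OrbMol v2 (a neural network potential). The potential mimics ωB97M-V with def2-TZVPD. A small network taught on related steps at the potential's target DFT level corrected geometries and energies alike.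

Take the distances. The computed saddle point shows C4-N5 measuring 2.15 Å and C6-N7 at 2.13 Å. Set beside that picture, the triazole shows a C4-N5 separation of 1.35 Å at the product end of the path and C6-N7 measuring 1.36 Å at the product end of the path.

Next, how much bonding do the saddle-point distances carry? The computed structure has a bond order of 0.24 for C4-N5 in the transition state and a bond order of 0.28 for C6-N7. The triple bond of the alkyne and the double bond to N7 in the azide appear with a bond order of 2.56 for C4-C6 and a bond order of 2.06 for N2-N7.

And the charge? The substrate has given up electron density at the transition state, and the anisyl azide has taken up electron density at the transition state.

Numbers mean gas-phase electronic energy, measured from the separate molecules.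

The reactants face an activation barrier of 15.8 kcal/mol. The step as a whole carries a -79.1 kcal/mol reaction energy between the separate, relaxed molecules of the two sides. The barrier is that of one initial conformer.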